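`Br[C:9]([CH:4]=[CH2:5])=[CH2:6].NC(=O)[CH:3]=[CH2:8]`

One position varies here, and I fix it at once: the group on C9. Seven groups are tried there: bromo in `C=CC(=C)Br`, methoxy in `C=CC(=C)OC`, chloro in `C=CC(=C)Cl`, trifluoromethyl in `C=CC(=C)C(F)(F)F`, fluoro in `C=CC(=C)F`, ethyl in `C=CC(=C)CC` and acetoxy in `C=CC(=C)OC(C)=O`. Each of these dienes meets the same amide, `C=CC(N)=O`. I write out one member in full: `Br[C:9]([CH:4]=[CH2:5])=[CH2:6].NC(=O)[CH:3]=[CH2:8]>>NC(=O)[C@@H:3]1[CH2:5][CH:4]=[C:9](Br)[CH2:6][CH2:8]1`.

What do all seven share? Two bonds form, C5-C3 and C6-C8. Nothing breaks. C4-C9 rises to a double bond. C5-C4 drops to a single bond. C9-C6 drops to a single bond. C3-C8 drops to a single bond. In every member the reacting atoms form a ring of six atoms at the transition state. The product is a ring with the amide group on C3 and the varied group on C9.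

Where does the difference sit? The group stands on C9, an inner carbon of the diene. C9 is bonded to C4 and to C6. C6 is a terminus of the diene, and it takes up the new bond to C8. C5 is the other terminus, two bonds away from C9. Nothing varies on C3 or C8.

I sort the groups by the atom that touches C9. Bromo, chloro and fluoro put a halogen there. Methoxy and acetoxy put an oxygen there. Ethyl and trifluoromethyl put a carbon there.

Three questions stay open. How high is each barrier? Which quantity moves with it from member to member? How do the new bonds stand at the transition state?

I begin with the energy of the whole reaction. Unless something else is named, an energy here is an electronic energy at ωB97M-V/def2-TZVP on geometries from B3LYP-D3(BJ)/def2-SVP in the gas phase, and a barrier is counted from the separated molecules. Each member's transition state is the exo one; the endo paths are not compared here. I take the dienes in turn. The calculation gives a reaction energy for the bromo member of -48.6 kcal/mol in electronic energy between the separate, relaxed molecules of the two sides at ωB97M-V/def2-TZVP//B3LYP-D3(BJ)/def2-SVP in the gas phase. Next comes a reaction energy for the methoxy member of -46.1 kcal/mol in electronic energy between the separate, relaxed molecules of the two sides at ωB97M-V/def2-TZVP//B3LYP-D3(BJ)/def2-SVP in the gas phase. Then I have a reaction energy for the chloro member of -48.3 kcal/mol in electronic energy between the separate, relaxed molecules of the two sides at ωB97M-V/def2-TZVP//B3LYP-D3(BJ)/def2-SVP in the gas phase. Next stands a reaction energy for the trifluoromethyl member of -50.6 kcal/mol in electronic energy between the separate, relaxed molecules of the two sides at ωB97M-V/def2-TZVP//B3LYP-D3(BJ)/def2-SVP in the gas phase. Then comes a reaction energy for the fluoro member of -47.3 kcal/mol in electronic energy between the separate, relaxed molecules of the two sides at ωB97M-V/def2-TZVP//B3LYP-D3(BJ)/def2-SVP in the gas phase. I add a reaction energy for the ethyl member of -47.7 kcal/mol in electronic energy between the separate, relaxed molecules of the two sides at ωB97M-V/def2-TZVP//B3LYP-D3(BJ)/def2-SVP in the gas phase. The list closes with a reaction energy for the acetoxy member of -51.9 kcal/mol in electronic energy between the separate, relaxed molecules of the two sides at ωB97M-V/def2-TZVP//B3LYP-D3(BJ)/def2-SVP in the gas phase.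

That puts seven reaction energies in hand. Does a line run through them against the barrier? Across the series the barrier in electronic energy above the separated molecules at ωB97M-V/def2-TZVP//B3LYP-D3(BJ)/def2-SVP in the gas phase goes up as the reaction energy in electronic energy between the separate, relaxed molecules of the two sides at ωB97M-V/def2-TZVP//B3LYP-D3(BJ)/def2-SVP in the gas phase goes up. In the calculation, a line through the 7 members gives the barrier in electronic energy above the separated molecules at ωB97M-V/def2-TZVP//B3LYP-D3(BJ)/def2-SVP in the gas phase a slope of 0.8 kcal/mol per kcal/mol against the reaction energy in electronic energy between the separate, relaxed molecules of the two sides at ωB97M-V/def2-TZVP//B3LYP-D3(BJ)/def2-SVP in the gas phase, with r squared 0.96 and a scatter of 0.3 kcal/mol. A test of the line comes next. A line against the reaction energy in electronic energy between the separate, relaxed molecules of the two sides at ωB97M-V/def2-TZVP//B3LYP-D3(BJ)/def2-SVP in the gas phase that was fitted without the acetoxy member puts the barrier in electronic energy above the separated molecules at ωB97M-V/def2-TZVP//B3LYP-D3(BJ)/def2-SVP in the gas phase of that member at 13.5 kcal/mol, which came out 1.0 kcal/mol too low.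

Now the barriers, set side by side. I pair bromo with methoxy: the barrier in electronic energy above the separated molecules at ωB97M-V/def2-TZVP//B3LYP-D3(BJ)/def2-SVP in the gas phase for the methoxy member, 18.6 kcal/mol, is higher than that for the bromo member, 16.1 kcal/mol. Fluoro and ethyl make my second pair: the barrier in electronic energy above the separated molecules at ωB97M-V/def2-TZVP//B3LYP-D3(BJ)/def2-SVP in the gas phase for the fluoro member, 17.6 kcal/mol, and that for the ethyl member, 17.3 kcal/mol, are about the same. Chloro I read alone, with a barrier of 16.4 kcal/mol in electronic energy above the separated molecules at ωB97M-V/def2-TZVP//B3LYP-D3(BJ)/def2-SVP in the gas phase for the chloro member. The lowest barriers in electronic energy above the separated molecules at ωB97M-V/def2-TZVP//B3LYP-D3(BJ)/def2-SVP in the gas phase in the series are about the same: 14.4 kcal/mol for the acetoxy member and 14.7 kcal/mol for the trifluoromethyl member. Over all seven the calculation spans a range of 4.2 kcal/mol between the lowest and the highest value of the barrier in electronic energy above the separated molecules at ωB97M-V/def2-TZVP//B3LYP-D3(BJ)/def2-SVP in the gas phase in the series.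

Does the reaction energy go along with the barrier here?

Among the seven members, in every pair that differs in both, the lower barrier in electronic energy above the separated molecules at ωB97M-V/def2-TZVP//B3LYP-D3(BJ)/def2-SVP in the gas phase goes with the lower reaction energy between the separate, relaxed molecules of the two sides; in two further pairs the barrier differs though the reaction energy does not.

Now the new bonds at the transition state. The charges are IAO charges and the bond orders are of Wiberg's kind, in the IAO basis, at B3LYP-D3(BJ)/def2-SVP. The transition state is early in all seven members. I look at both new bonds in the bromo member: C5-C3 has covered 27% of the way to its product bond order at the transition state of the bromo member, and C6-C8 has covered 43% of the way to its product bond order. I repeat the look with the methoxy member: C5-C3 has covered 27% of the way to its product bond order at the transition state of the methoxy member, and C6-C8 has covered 48% of the way to its product bond order. Which new bond has come further there? At the transition state of the methoxy member, C6-C8 is further along than C5-C3.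

One quantity remains on my list: the charge on C6, the terminus beside the group. The calculation places -0.25 e on C6 at the transition state of the bromo member, -0.31 e on C6 at the transition state of the methoxy member and -0.26 e on C6 at the transition state of the chloro member. Next stand -0.23 e on C6 at the transition state of the trifluoromethyl member and -0.29 e on C6 at the transition state of the fluoro member. The remaining two are -0.25 e on C6 at the transition state of the ethyl member and -0.27 e on C6 at the transition state of the acetoxy member.

Does the charge on C6 go along with the barrier here?

Among the seven members, in every pair that differs in both, the lower barrier in electronic energy above the separated molecules at ωB97M-V/def2-TZVP//B3LYP-D3(BJ)/def2-SVP in the gas phase goes with the less negative charge on C6 at the transition state; in seven further pairs the barrier differs though that charge does not.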